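A forecaster who sees only the drawn structures has the connectivity, the formal charges and the list of bonds that change. The same forecaster has neither a geometry of the saddle point nor an energy. The reactant `C[C@H:8]1[NH:4][CH2:3]/C1=N\O` is a ring of four atoms. In it the amine nitrogen N4 is bonded to C8 on one side and to C3 on the other. C8 carries a methyl group and the hydrogen H8, and C3 carries the hydrogen H3. The remaining ring carbon holds the oxime group. In the step C8-H8 breaks, C3-H3 breaks and H8-H3 forms, so that `[H][H]` leaves and `C[C+:8]1[NH:4][CH:3]=C1[N-]O` remains, drawn with a positive charge on C8 and a negative charge on the nitrogen that bears the hydroxyl group. The reacting atoms H8, C8, N4, C3 and H3 make up a ring of five atoms at the transition state.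

The forecaster reasoned that the two carbons, being separated by the nitrogen, could not share a new double bond between them. It reasoned that the electrons left behind would have to be spread as separated charges. The forecaster judged that the methyl group and the lone pair of the amine nitrogen would help the cationic carbon, but that such a product should still lie very high in energy without a surrounding medium. From this the forecaster inferred that the saddle point should look like the product. The bond from the methyl-bearing carbon to its hydrogen was expected to be stretched beyond its usual length. The distance between the two hydrogens was expected to be close to that of the free molecule. The forecaster also argued that a joint loss of two hydrogens from saturated carbons should be costly in itself, so that the barrier would be very large.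

The geometry comes before the energies. The calculation starts from C8-H8 measuring 1.11 Å at the reactant end of the path and C3-H3 measuring 1.11 Å. At the saddle point it gives H8-H3 at 0.92 Å and C8-H8 at 1.79 Å and C3-H3 at 1.72 Å at the transition state, and the leaving molecule ends with H8-H3 measuring 0.77 Å at the product end of the path. The stationary point has a single imaginary frequency of 768i cm-1. For the electronic side of the picture, by bond order is meant the Wiberg bond order in the IAO basis, by charge the IAO charge, at B3LYP-D3(BJ)/def2-SVP. By this count the bond order of C8-H8 at the transition state, 0.28, and that of C3-H3, 0.31, are about the same, and the new bond appears as H8-H3 with a bond order of 0.61 at the transition state. The calculation also gives C8-N4 with a bond order of 1.27. Over the whole set, the three forming and breaking bonds have made 67% of their change in bond order on average, with a synchronicity of 0.96 at the transition state. As to the course of the step, the path runs in one stage, and along the path C8-H8 and C3-H3 change together. The charges on the two departing hydrogens come out as -0.07 e on H8 at the transition state and -0.01 e on H3.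

Now the energies, with one convention: unless something else is named, an energy here is an electronic energy at M06-2X/def2-TZVP on geometries from B3LYP-D3(BJ)/def2-SVP in the gas phase, and a barrier is counted from the minimum at the reactant end of the path. The calculation gives a reaction energy of 77.3 kcal/mol in electronic energy between the minima at the two ends of the path at M06-2X/def2-TZVP//B3LYP-D3(BJ)/def2-SVP in the gas phase. For the climb it gives a barrier of 89.0 kcal/mol in electronic energy above the minimum at the reactant end of the path at M06-2X/def2-TZVP//B3LYP-D3(BJ)/def2-SVP in the gas phase.

The guesses can now be taken one at a time. On the height of the climb, the blind forecast of 95.0 kcal/mol for the barrier in electronic energy above the minimum at the reactant end of the path at M06-2X/def2-TZVP//B3LYP-D3(BJ)/def2-SVP in the gas phase came out 6.0 kcal/mol too high. On the place of the saddle point along the path, the blind forecast that the transition state would be late holds: the transition state is late. On the distance between the two hydrogens, the blind forecast of 0.90 Å for H8-H3 at the transition state came out 0.02 Å too short, which counts as a hit. On the breaking bond at the methyl-bearing carbon, the forecast of 1.55 Å for C8-H8 came out 0.24 Å too short.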